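Start with the drawing alone: `C[Si](C)(C)O[C:6]1=[CH:1][CH2:2][N:4]=[N:8][C@H:7]1C>>C[Si](C)(C)O/[C:6](=[CH:7]\C)[CH:1]=[CH2:2].[N:8]#[N:4]`. The forecaster thought at once of a ring falling apart, with both carbon-nitrogen single bonds cleaving in one event.

Read the drawing atom by atom. The six-membered ring runs C6, C1, C2, N4, N8, C7. It has a carbon-carbon double bond between C6 and C1 and a nitrogen-nitrogen double bond between N4 and N8. C6 bears the trimethylsilyloxy group, C7 bears a methyl group and one hydrogen, and C2 is a plain methylene. Two bonds break, C7-N8 and C2-N4. The two nitrogens leave as dinitrogen, and the four ring carbons stay behind as a chain with double bonds between C1 and C2 and between C6 and C7. As drawn, from left to right, this step is a retro-Diels-Alder loss of dinitrogen from a 3,6-dihydropyridazine to a diene.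

The forecaster reasoned that dinitrogen would be an exceptionally stable fragment to lose. It reasoned that the conjugated diene would gain further help from the siloxy group on C6. The forecaster concluded that the step should run strongly downhill and that its barrier should stay in check for a ring fragmentation of this kind.

The forecaster argued that the two breaking bonds should stretch unequally. Charge or radical character at C7 should be eased by the methyl group and by the siloxy-bearing C6, so C7-N8 should be the more advanced bond, though the forecaster was probably mistaken to credit the siloxy group, which gives little help from the middle carbon of an allyl unit. In the forecaster's view C2 would have no substituent to help it (probably also a mistake, as the siloxy group can help it through the C6-C1 double bond), and C2-N4 should trail somewhat. Both bonds were expected to stretch well past a normal single bond and to stay short of full dissociation. The forecaster pictured a ring still recognisably cyclic at the saddle point. It concluded that the transition state should sit roughly midway along the path and be central.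

Now the calculation, bond by bond. Optimising the saddle point yields a single imaginary frequency of 525i cm-1. The methyl-bearing side comes next, where the optimised structures have C7-N8 at 1.52 Å at the reactant end of the path and C7-N8 at 1.87 Å at the transition state. The forecast of 2.25 Å for C7-N8 came out 0.38 Å too long. The methylene side has C2-N4 at 1.50 Å at the reactant end of the path and C2-N4 at 1.79 Å at the transition state. The forecast of 2.05 Å for C2-N4 came out 0.26 Å too long.

Next come the energies. Unless something else is named, an energy here is an electronic energy at PBE0-D3(BJ)/def2-SVP on geometries from B3LYP-D3(BJ)/def2-SVP in the gas phase, and a barrier is counted from the minimum at the reactant end of the path. For the whole step the calculation has a reaction energy in electronic energy between the minima at the two ends of the path at PBE0-D3(BJ)/def2-SVP//B3LYP-D3(BJ)/def2-SVP in the gas phase that comes to -23.9 kcal/mol. For the climb to the saddle point, with the saddle point and the minima on both sides kept as optimised at B3LYP-D3(BJ)/def2-SVP, the barrier in electronic energy above the minimum at the reactant end of the path in the gas phase comes to 9.2 kcal/mol at B3LYP-D3(BJ)/def2-SVP, 7.4 kcal/mol at B3LYP-D3(BJ)/def2-TZVP, 11.7 kcal/mol at PBE0-D3(BJ)/def2-TZVP, 13.1 kcal/mol at ωB97X-D/6-311+G(d,p) and 13.3 kcal/mol at PBE0-D3(BJ)/def2-SVP. The blind forecast of 28.0 kcal/mol for the barrier in electronic energy above the minimum at the reactant end of the path at PBE0-D3(BJ)/def2-SVP//B3LYP-D3(BJ)/def2-SVP in the gas phase came out 14.7 kcal/mol too high.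

How far has the ring come apart at the saddle point? The charges are IAO charges and the bond orders are of Wiberg's kind, in the IAO basis, at B3LYP-D3(BJ)/def2-SVP. The two breaking bonds appear as C7-N8 with a bond order of 0.56 at the transition state and C2-N4 with a bond order of 0.62. The bonds of the new diene and the nitrogen pair appear as C7-C6 with a bond order of 1.21, C1-C2 with a bond order of 1.27 and N4-N8 with a bond order of 2.33. The old ring double bond stands as C6-C1 with a bond order of 1.51. C7-N8 has made 40% of its change in bond order, and C2-N4 has made 35% of its change in bond order. On average the two breaking bonds stand at 38% of their change in bond order. In the motion across the saddle point, C7-N8 makes up 47% of the stretching of the two breaking bonds in the imaginary mode, and C2-N4 makes up 53% of the stretching of the two breaking bonds in the imaginary mode. At the transition state, C7-N8 and C2-N4 are about equally far along, with a synchronicity of 0.94 at the transition state. The path has a single stage. The blind forecast that the transition state would be central does not hold: the transition state is early. This step's reaction energy is better taken from ωB97M-V/def2-TZVP, which on the same geometries gives -36.1 kcal/mol. ωB97M-V/def2-TZVP also gives this step a barrier of 12.6 kcal/mol, though there it is not clearly the better level.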